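`O=[c:6]1[o:4][n:9][c:5](-[c:8]2ccccn2)[o:1]1`

What does exchanging the 2-pyridyl group on C5 for a 2-fluorophenyl group do to the barrier of this ring opening, and what differs at the transition state?

Both reactants carry the same five-membered ring, with the atoms in the order C6, O4, N9, C5, O1, an exocyclic oxygen on C6, and a six-membered ring joined to C5 through C8. The 2-pyridyl member is `O=[c:6]1[o:4][n:9][c:5](-[c:8]2ccccn2)[o:1]1` and the 2-fluorophenyl member is `O=[c:6]1[o:4][n:9][c:5](-[c:8]2ccccc2F)[o:1]1`. The reaction of the 2-pyridyl member is drawn as `O=[c:6]1[o:4][n:9][c:5](-[c:8]2ccccn2)[o:1]1>>O=[C:6]=[O:4].c1cc[c:8]([N:9]=[C:5]=[O:1])nc1`. In it C8-N9 forms, while C8-C5, N9-O4 and C6-O1 break. The same four bonds are drawn for the 2-fluorophenyl member. C5-O1 and O4-C6 each rise to a double bond. Thus C6 and O4 depart with the exocyclic oxygen as carbon dioxide, and N9, C5 and O1 stay on C8 as a chain.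

The change sits on a reacting atom: C8 carries one bond that breaks and one that forms. The neighbour of C8 in the six-membered ring is a nitrogen in the 2-pyridyl member and a carbon carrying fluorine in the 2-fluorophenyl member. Three questions are open. How high is the barrier in each member? How far has each bond come at the transition state? What charge does C8 carry there?

What follows is electronic energy at ωB97M-V/def2-TZVP on geometries from B3LYP-D3(BJ)/def2-SVP in the gas phase wherever nothing else is named, with each barrier counted from the reactant at its lowest located minimum. In the calculation, going from the 2-pyridyl member to the 2-fluorophenyl member lowers the barrier in electronic energy above the reactant at its lowest located minimum at ωB97M-V/def2-TZVP//B3LYP-D3(BJ)/def2-SVP in the gas phase by 1.6 kcal/mol, from 44.8 kcal/mol to 43.2 kcal/mol. For comparison, the barrier in electronic energy above the reactant at its lowest located minimum at B3LYP-D3(BJ)/def2-SVP in the gas phase for the 2-pyridyl member, 41.5 kcal/mol, is higher than that for the 2-fluorophenyl member, 40.4 kcal/mol.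

Now the transition states. The bond orders are of Wiberg's kind, in the IAO basis and the charges are IAO charges, at B3LYP-D3(BJ)/def2-SVP. Where does each one stand on the path? The transition state is central in both members. Set side by side, the two members are about the same in the share of its change in bond order that C8-N9 has made, the share of its change in bond order that C8-C5 has made, the share of its change in bond order that N9-O4 has made, the share of its change in bond order that C6-O1 has made, the charge on C5, the charge on N9, the charge on O4, the charge on C6 and the charge on O1, all at the transition state.

Each member can also be read by itself, bond against bond. Take the new bond C8-N9. N9-O4 is further along than C8-N9 at the transition state of the 2-pyridyl member, and at the transition state of the 2-pyridyl member, C8-N9 is less advanced than C6-O1. At the transition state of the 2-fluorophenyl member, N9-O4 is further along than C8-N9, and at the transition state of the 2-fluorophenyl member, C8-N9 is less advanced than C6-O1. Then take C8-C5, the bond that breaks at C8. At the transition state of the 2-pyridyl member, N9-O4 is further along than C8-C5, and C6-O1 is further along than C8-C5 at the transition state of the 2-pyridyl member. At the transition state of the 2-fluorophenyl member, N9-O4 is further along than C8-C5, and at the transition state of the 2-fluorophenyl member, C6-O1 is further along than C8-C5.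

Where does the step end? The reaction energy in electronic energy between the separate, relaxed molecules of the two sides at ωB97M-V/def2-TZVP//B3LYP-D3(BJ)/def2-SVP in the gas phase for the 2-pyridyl member, -44.5 kcal/mol, is lower than that for the 2-fluorophenyl member, -40.8 kcal/mol.

One reacting atom remains, the one that carries the change. For C8, the charge on C8 at the transition state of the 2-pyridyl member, 0.13 e, is more positive than that at the transition state of the 2-fluorophenyl member, -0.04 e.

Does the charge on C8 go along with the barrier in this pair?

In this pair the lower barrier in electronic energy above the reactant at its lowest located minimum at ωB97M-V/def2-TZVP//B3LYP-D3(BJ)/def2-SVP in the gas phase goes with the more negative charge on C8 at the transition state.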